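Look at what sits on the reacting atoms in `CC(C)/[CH:2]=[S+:6]/[O-:5].Fc1c(F)c(F)c([CH:9]=[CH2:4])c(F)c1F>>CC(C)[C@H:2]1[S:6][O:5][CH2:4][C@H:9]1c1c(F)c(F)c(F)c(F)c1F`. C2 carries a hydrogen and an isopropyl group, and it is double-bonded to S6, which holds O5. On the other molecule, C9 carries a hydrogen and a benzene ring with five fluorines on it, while C4 is an unsubstituted methylene end.

The step drawn here, read from left to right, is a 1,3-dipolar cycloaddition of a sulfine (a thiocarbonyl oxide) to an alkene.

Two new bonds are needed. C2-C9 joins the two substituted carbons, and O5-C4 ties the oxygen to the methylene end. C2-S6 drops to a single bond, and C9-C4 drops to a single bond. Reading round the product, C2, S6, O5, C4 and C9 make a ring of five atoms, with the isopropyl group and the fluorinated benzene ring on neighbouring carbons.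

The search for structures was done once: the saddle point and the minima on both sides were optimised at B3LYP-D3(BJ)/def2-SVP in the gas phase, and every other level is a single point on those geometries. The calculation finds an endo transition state, in which the reacting atoms form a ring of five atoms.

A synthetic chemist reading this wants a number for the step, and several levels offer one. How high is the barrier at each of them? What energy separates the two sides of the reaction? And how far does each level stand from the geometry's own?

The terms come first: unless something else is named, an energy here is an electronic energy at B3LYP-D3(BJ)/def2-SVP in the gas phase, and a barrier is counted from the separated molecules.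

Now the climb. On the geometries optimised at B3LYP-D3(BJ)/def2-SVP, the saddle point's and those of the minima on both sides, the barrier in electronic energy above the separated molecules in the gas phase comes to 5.1 kcal/mol at B3LYP-D3(BJ)/def2-SVP, 18.8 kcal/mol at B3LYP/6-31G(d), 18.1 kcal/mol at B3LYP/def2-SVP, 17.4 kcal/mol at ωB97M-V/def2-TZVP and 13.5 kcal/mol at ωB97X-D/6-311+G(d,p).

Next, the balance between the two sides of the step. For the reaction as a whole, the calculation has a reaction energy in electronic energy between the separate, relaxed molecules of the two sides at B3LYP-D3(BJ)/def2-SVP in the gas phase that comes to -40.6 kcal/mol. The first two single points give a reaction energy in electronic energy between the separate, relaxed molecules of the two sides at B3LYP/6-31G(d)//B3LYP-D3(BJ)/def2-SVP in the gas phase that comes to -27.7 kcal/mol and a reaction energy in electronic energy between the separate, relaxed molecules of the two sides at B3LYP/def2-SVP//B3LYP-D3(BJ)/def2-SVP in the gas phase that comes to -29.1 kcal/mol. The remaining two give a reaction energy in electronic energy between the separate, relaxed molecules of the two sides at ωB97M-V/def2-TZVP//B3LYP-D3(BJ)/def2-SVP in the gas phase that comes to -32.0 kcal/mol and a reaction energy in electronic energy between the separate, relaxed molecules of the two sides at ωB97X-D/6-311+G(d,p)//B3LYP-D3(BJ)/def2-SVP in the gas phase that comes to -39.3 kcal/mol.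

Back to the barrier, with each single point set against the geometry's own level, in the order just used. For the first single point, in electronic energy in the gas phase, the change from B3LYP-D3(BJ)/def2-SVP to B3LYP/6-31G(d)//B3LYP-D3(BJ)/def2-SVP raises the barrier, counted from the separated molecules, by 13.7 kcal/mol. For the second, in electronic energy in the gas phase, the change from B3LYP-D3(BJ)/def2-SVP to B3LYP/def2-SVP//B3LYP-D3(BJ)/def2-SVP raises the barrier, counted from the separated molecules, by 13.0 kcal/mol. For the third, in electronic energy in the gas phase, the change from B3LYP-D3(BJ)/def2-SVP to ωB97M-V/def2-TZVP//B3LYP-D3(BJ)/def2-SVP raises the barrier, counted from the separated molecules, by 12.4 kcal/mol. For the fourth, in electronic energy in the gas phase, the change from B3LYP-D3(BJ)/def2-SVP to ωB97X-D/6-311+G(d,p)//B3LYP-D3(BJ)/def2-SVP raises the barrier, counted from the separated molecules, by 8.5 kcal/mol.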